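How high is the price of the one new carbon-carbon bond in this step? The step as drawn: `c1(N)c(OC[CH:7]=[CH2:3])[c:1]cc(c1)[C@H]1CC(=NN1C(=O)C)c1ccccc1Br>>[CH2:3][C@@H:7]1[c:1]2cc([C@@H]3N(C(C)=O)N=C(C3)c3c(Br)cccc3)cc(N)c2OC1`. The change drawn is a closure of a five-membered ring by an aryl radical at an allyl group.

Before any number, what do the structures demand? C1 is a ring carbon with an open valence, and its neighbour in the ring carries the oxygen of the allyl group; the next ring carbon along carries the amino group. C7 is the inner carbon of the allyl double bond, and C3 is its terminal methylene. One bond forms, C7-C1. C3-C7 drops to a single bond, and in the product C3 is a methylene radical attached to the new ring. No bond breaks as drawn.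

A sceptic wants lengths before energies. How long is the double bond to begin with? The calculation yields C3-C7 at 1.32 Å at the start of the path. At the saddle point, how far apart are C7 and C1, and has the double bond stretched at all? Computed geometry places C7-C1 at 2.31 Å at the saddle, beside C3-C7 measuring 1.34 Å at the saddle point. And once the ring is closed? The optimised structure shows a C7-C1 separation of 1.52 Å at the path's product end and C3-C7 at 1.48 Å in the path's last minimum.

Now the cost has to be asked for. For energies, counting starts at the reactant-side minimum, with gas-phase electronic energy. The neural network potential OrbMol v2 yielded both geometries and energies. How high, then, is the price? This step carries a 2.9 kcal/mol barrier. And where does the energy stand once the new bond exists? The calculation finds a reaction energy that comes to -33.5 kcal/mol from start to end of the path. The barrier comes from one initial conformer. The potential imitates ωB97M-V in def2-TZVPD.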